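`O=[S@:2](C(F)F)[O:9][CH2:4][CH:6]=[CH2:5]`

The bonds to be made and broken are C5-S2, which forms, and C4-O9, which breaks, in `O=[S@:2](C(F)F)[O:9][CH2:4][CH:6]=[CH2:5]>>O=[S:2](C(F)F)([CH2:5][CH:6]=[CH2:4])=[O:9]`. As drawn, from left to right, this step is a [2,3] rearrangement of an allyl sulfinate to an allyl sulfone. In the reactant, S2 is drawn as a stereocentre and carries a doubly bonded terminal oxygen, a difluoromethyl group and O9. This oxygen is singly bonded to S2 and links it to the methylene carbon C4. C4 is attached to the methine carbon C6, which is double-bonded to the terminal methylene carbon C5. At the saddle point, S2, O9, C4, C6 and C5 are the ring of five reacting atoms. In the product, S2 bears two doubly bonded oxygens, one of them O9, and the new C5-S2 bond. O9-S2 rises to a double bond, C5-C6 drops to a single bond, and C6-C4 rises to a double bond, with C4 now the terminal methylene carbon. The geometries come from B3LYP-D3(BJ)/def2-SVP; the barriers, electronic energies in the gas phase, count from the reactant at its lowest located minimum. This step's barrier reads 37.0 kcal/mol at M06-2X/def2-TZVP and 35.2 kcal/mol at ωB97M-V/def2-TZVP, a move by -1.8 kcal/mol. Computed alike, 98 steps of its class show a median move of -1.5 kcal/mol; the middle eight tenths reach from -1.9 kcal/mol to -1.1 kcal/mol: this step lies inside that span. In eight of ten or more of these steps the class's median, added to the barrier at M06-2X/def2-TZVP, gave the barrier at ωB97M-V/def2-TZVP to within 0.4 kcal/mol: on a next step of the class computed alike allow for that much. Left as they are, this step's two barriers are 1.8 kcal/mol apart; the sum with the median is 35.5 kcal/mol, 0.3 kcal/mol the distance left: within the allowance. This step belongs to the 98 steps counted.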